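What can you read off the drawings before any calculation? Start with the partner both reactions share, `CC(=O)/[CH:7]=[N+:1](\C)[CH2-:2]`: an acetyl group on C7, N1 in the middle, and a bare methylene end at C2. One alkene is `C/[CH:3]=[CH:8]/CO`, with a methyl group on C3 and a hydroxymethyl group on C8. The other is `CO/[CH:8]=[CH:3]/C`, with a methyl group on C3 and a methoxy group on C8. The hydroxymethyl reaction is drawn in full as `CC(=O)/[CH:7]=[N+:1](\C)[CH2-:2].C/[CH:3]=[CH:8]/CO>>CC(=O)[C@@H:7]1[N:1](C)[CH2:2][C@H:3](C)[C@H:8]1CO`. Two bonds form, C7-C8 and C2-C3, in both reactions. Each product holds a five-membered ring with one nitrogen in it. Where does the change sit? It sits on C8 itself, an atom that gains a new bond.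

What would you have expected from the structures alone? The forecaster reasoned that the methoxy alkene would suffer a mismatch, with its nucleophilic carbon C3 meeting the nucleophilic end C2. The hydroxymethyl alkene was expected to carry no such penalty. The forecaster thought that its hydroxyl group could reach the acetyl oxygen and draw the partners together. The methoxy group was expected to offer nothing of the kind. The forecaster concluded that the hydroxymethyl member would have the lower barrier, and it guessed the size of the gap as well.

Here the level is ωB97M-V/def2-TZVP//B3LYP-D3(BJ)/def2-SVP in the gas phase, energies are told in electronic energy and a barrier is measured from the separated molecules, save where something else is named. Each member's transition state is the endo one; the exo paths are not compared here. Endo and exo go by the alkene's methyl group here, and not by the group that is varied. The blind forecast that the hydroxymethyl member would have the lower barrier holds: the barrier in electronic energy above the separated molecules at ωB97M-V/def2-TZVP//B3LYP-D3(BJ)/def2-SVP in the gas phase for the methoxy member, 8.8 kcal/mol, is higher than that for the hydroxymethyl member, 6.0 kcal/mol. As to the size, the blind forecast of 3.0 kcal/mol for the gap by which the hydroxymethyl member would lie below the other, both barriers taken in electronic energy above the separated molecules at ωB97M-V/def2-TZVP//B3LYP-D3(BJ)/def2-SVP in the gas phase, came out 0.2 kcal/mol too large, which counts as a hit. Set side by side, the barrier in electronic energy above the separated molecules at ωB97M-V/def2-TZVP//B3LYP-D3(BJ)/def2-SVP in the gas phase of the hydroxymethyl member lies 2.8 kcal/mol below that of the methoxy member.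

Now go to the transition states. By bond order is meant the Wiberg bond order in the IAO basis, by charge the IAO charge, at B3LYP-D3(BJ)/def2-SVP. Begin at C8, the atom that carries the changed group. The charge on C8 at the transition state of the methoxy member, 0.04 e, is more positive than that at the transition state of the hydroxymethyl member, -0.19 e. And its partner in the alkene, C3? The charge on C3 at the transition state of the hydroxymethyl member, -0.14 e, is more positive than that at the transition state of the methoxy member, -0.20 e.

Now step away from the alkene to the ends of the dipole, C7 and C2, and to the two forming bonds C7-C8 and C2-C3. The two members are about the same in the mean share of their change in bond order that the two forming bonds have made, the charge on C7, the charge on C2 and the synchronicity, all at the transition state. Where along the path do the two saddle points stand? The transition state is early in both members. And where does the step end? The reaction energy in electronic energy between the separate, relaxed molecules of the two sides at ωB97M-V/def2-TZVP//B3LYP-D3(BJ)/def2-SVP in the gas phase for the methoxy member, -58.9 kcal/mol, and that for the hydroxymethyl member, -59.9 kcal/mol, are about the same.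

How does the pair look with the method that made the geometries? The barrier in electronic energy above the separated molecules at B3LYP-D3(BJ)/def2-SVP in the gas phase for the hydroxymethyl member, 1.3 kcal/mol, is lower than that for the methoxy member, 4.0 kcal/mol.

Does the charge on C3 at the transition state go along with the barrier here?

In this pair the lower barrier in electronic energy above the separated molecules at ωB97M-V/def2-TZVP//B3LYP-D3(BJ)/def2-SVP in the gas phase goes with the less negative charge on C3 at the transition state.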